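What has to happen to the atoms in `C[N:9](CN)[O:7][C:2](C)(C)C>>C[N+:9](CN)([O-:7])[C:2](C)(C)C`?

The bond to make is C2-N9 and the bond to break is C2-O7. In this step a carbon-nitrogen bond forms and a carbon-oxygen bond breaks; the steps of its class, steps that start from one molecule, taken from two public data sets and computed anew, all share this pattern of bonds between the same elements. The sorting looks at the changing bonds and at which of them share an atom, at nothing beyond in the molecule; the members hold up to 10 non-hydrogen atoms.

Start with the reactant. It is an open chain of nine non-hydrogen atoms, with no formal charge on any atom. N9 has three neighbours: a methyl group, an aminomethyl group and O7. The aminomethyl group is a methylene carbon bearing a terminal amino group, whose nitrogen carries two hydrogens and no label. O7 has two neighbours, N9 and C2, and stands between them in the chain. C2 is a quaternary carbon with three methyl groups besides O7. None of the three reacting atoms carries a hydrogen. The atom that holds C2 in the reactant and the atom that holds it in the product are direct neighbours, O7 and N9. In the product, the new bond C2-N9 gives N9 four neighbours and a formal positive charge, and O7, bonded to N9 alone, bears a formal negative charge. The product is an amine oxide, neutral overall.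

B3LYP-D3(BJ)/def2-SVP for energies, geometries and harmonic frequencies alike, an ideal gas at 298.15 K and 1 atm; in this class one molecule passes through the saddle point, and barriers count from the minimum at the reactant end of the path. Zero-point energy, thermal enthalpy and entropy all change on the way up; the first two changes, and minus the temperature times the third, make the electronic barrier a free energy of activation. -2.0 kcal/mol: that is the correction of this step, whose barrier is 74.0 kcal/mol in electronic energy and 72.0 kcal/mol in free energy. Among 111 steps of this class the correction runs from -2.4 kcal/mol to -0.5 kcal/mol in four cases of five, with -1.6 kcal/mol as its median; the step told here lies inside that range. With only the electronic barrier of a further step in hand: take off 1.6 kcal/mol, keep 1.1 kcal/mol as margin; at least four of five counted steps lay inside. What the median correction gives here, 72.4 kcal/mol, misses the computed 72.0 kcal/mol by 0.4 kcal/mol: inside the margin.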